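Student: How far along its path does the saddle point of this step lie, and does the step stand where the others of its class stand?

Tutor: Five reacting atoms make up the ring in which the bonds change at the saddle point, and the reaction as drawn shows which atoms they are: `CC(=O)[CH:3]=[N+:2]=[N-:6].CC(=O)[C:5](C)=[CH2:9]>>CC(=O)[C@@H:3]1[N:2]=[N:6][CH2:9][C@@:5]1(C)C(C)=O`. As drawn, from left to right, this step is a 1,3-dipolar cycloaddition of a diazo compound to an alkene.

Let us walk round those atoms, beginning on the left of the arrow. The molecule `CC(=O)[CH:3]=[N+:2]=[N-:6]` is diazoacetone. Its reacting part is a chain of C3, N2 and N6, with a double bond drawn from C3 to N2 and another from N2 to N6. The formal plus charge stands on N2, the formal minus charge on N6. C3 carries one hydrogen and an acetyl group, so the carbonyl carbon of that group is bonded directly to the reacting carbon. N6 is the end of the chain and carries nothing further.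

The second molecule, `[CH2:9]=[C:5](C)C(C)=O`, is an alkene with its double bond drawn between C5 and C9. C9 is a methylene end, with two hydrogens and no other group. C5 is the substituted end: it bears a methyl group and an acetyl group, and it has no hydrogen. An acetyl group therefore stands on each of the two carbons that are to be joined, C3 and C5.

Now the changes in the bonds. C3-C5 forms, a new bond between two carbon atoms, and N6-C9 forms, a new bond between nitrogen and carbon. Two bonds form, and the drawing shows none lost outright. C3-N2 drops to a single bond, and C5-C9 drops to a single bond. Between N2 and N6 a double bond is drawn on both sides of the arrow, and the formal charges are absent from the product.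

That product is `CC(=O)[C@@H:3]1[N:2]=[N:6][CH2:9][C@@:5]1(C)C(C)=O`. C3 is joined to C5 and N6 to C9, so a ring closes through C3, N2, N6, C9 and C5. In it, C3 keeps its hydrogen and its acetyl group, C9 remains a methylene group between N6 and C5, and C5 keeps its methyl group and its acetyl group. C3 and C5 are both drawn as stereocentres, and the two acetyl groups stand on these adjacent ring atoms.

A bond's progress is the share made of its change in Wiberg bond order from end to end of the path; the energies, electronic, in the gas phase, at B3LYP-D3(BJ)/def2-SVP, count from the complex of the two partners. 21.1 kcal/mol is the barrier, -15.0 kcal/mol the reaction energy. The saddle point in numbers: C3-C5 2.32 Å (bond order 0.31) and N6-C9 2.02 Å (bond order 0.45). 39%: so far, on the mean, the two forming bonds have come at the saddle point; over 657 steps of the class, computed alike, the median is 34%, and the middle eight tenths run from 27% to 39%: this step lies at the upper edge of that span, within a point of its end. Cut in two at their median reaction energy, -23.3 kcal/mol, these steps part so: the more downhill half has its saddle points at a median of 32%, the other half at 37%: in this class the bonds have come less far at the saddle points of the more downhill steps; this step is of the less downhill half. Three classes computed alike, in the order of their median reaction energies, each with that median and with the median of how far the bonds have come at its saddle points: an intramolecular Diels-Alder reaction, 166 steps: -36.3 kcal/mol, 35%; this step's class, 657 steps: -23.3 kcal/mol, 34%; a loss of carbon monoxide from a furan-2,3-dione to an alpha-oxoketene, 158 steps: +18.8 kcal/mol, 69%. On a next step of this step's class allow for 7 points to either side of the class's median: eight of ten or more of its steps lie within that; less far the more downhill that next step is. For steps of this kind the more reliable ωB97M-V/def2-TZVP puts the reaction energy about 8 kcal/mol lower than B3LYP-D3(BJ)/def2-SVP does, which would make it about -23 kcal/mol for this step. At ωB97M-V/def2-TZVP the median reaction energy for this step's class would be about -31 kcal/mol in place of -23.3 kcal/mol.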